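`C[C:2]#[N+:9][O-:3].c1coc([C:4]#[N:8])n1>>C[c:2]1[n:9][o:3][c:4](-c2ncco2)[n:8]1`

`[CH:2]#[N+:9][O-:3].c1coc([C:4]#[N:8])n1>>c1coc(-[c:4]2[o:3][n:9][cH:2][n:8]2)n1`

Read from left to right, both reactions drawn here are of one class: each is a 1,3-dipolar cycloaddition of a nitrile oxide to a cyano group.

The single change between the two structures lies on C2, the carbon of the nitrile oxide: the methyl member carries a methyl group there, the hydrogen member a hydrogen atom. Each nitrile oxide is a chain of three reacting atoms, C2, N9 and O3, with a triple bond C2-N9, a formal positive charge on N9 and a formal negative charge on O3. The second molecule is identical in both members: an oxazole ring, five atoms with one oxygen and one nitrogen, whose carbon between those two heteroatoms bears the cyano group, C4 triply bonded to N8. In both reactions two new bonds form: C2-N8 and O3-C4. No bond breaks as drawn; C2-N9 and N8-C4, triple in the reactants, are drawn double in the products. C2 is one end of a new bond, and the varied group stands directly on it; the oxazole ring stands on C4. Each product holds a new uncharged five-membered ring of C2, N9, O3, C4 and N8, an oxadiazole, linked through C4 to the oxazole ring. In the methyl member's product C2 bears the methyl group, in the hydrogen member's product the hydrogen atom.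

One set of geometries, from the gas phase, serves both media; a barrier means, for both members, the height above the separated molecules; gaps of 1.0 kcal/mol or less are left uncalled; all barriers here are electronic energies from one level, B3LYP-D3(BJ)/def2-SVP.

In the gas phase, the methyl member has a barrier of 10.1 kcal/mol and the hydrogen member one of 12.6 kcal/mol; between the two lies a gap of 2.5 kcal/mol, the methyl member being the lower.

The methyl member's barrier stands at 12.7 kcal/mol and the hydrogen member's at 15.3 kcal/mol in a conductor-like polarizable continuum model of acetonitrile: the two lie 2.6 kcal/mol apart, and the methyl member has the lower barrier.

The methyl member's barrier moves by +2.6 kcal/mol from the gas phase to the conductor-like model of acetonitrile, the hydrogen member's by +2.7 kcal/mol: the gap (the hydrogen member's barrier less the methyl member's) goes from +2.5 kcal/mol to +2.6 kcal/mol and so moves by 0.1 kcal/mol.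

Over 60 counted pairs, made of 45 reactions of this class, a barrier's move has a median size of 4.0 kcal/mol, a gap's move one of 0.2 kcal/mol, and eight of ten gaps move by no more than 0.7 kcal/mol; 44 of the pairs have a gap that is called in the gas phase: in the conductor-like model of acetonitrile the order is kept in 38 of these, turned round in none and too close to call in 6; this pair is among those counted.

Where a further pair of the class comes in, the gap in the conductor-like model of acetonitrile is estimated as the gap in the gas phase, plus or minus 0.7 kcal/mol in eight cases of ten; a barrier by itself moves by 4.0 kcal/mol in the median, at least twice as far as a gap (0.2 kcal/mol); these numbers are on the change of medium alone, not on how true the continuum model is.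

This pair's own move of the gap, 0.1 kcal/mol, lies within the 0.7 kcal/mol that covers eight cases of ten; the pair's order holds: the methyl member has the lower barrier in the gas phase and in the conductor-like model of acetonitrile.

How often such an estimate holds was counted on some computed cases of the class; for further cases it may hold less often.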